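The forecaster could see the structures, the bonds that change, the level, the medium and the question. It could see no number of the calculation. I begin with the molecules, as it did. Partner A is `NN[CH2:6][OH:4]`, which bears H6, O4, C6 and H4, and partner B is `[H]/[N:2]=[CH:5]\N`, which bears N2 and C5. In partner A, C6 carries H6, the hydroxyl group and one nitrogen of the hydrazine chain. In partner B, C5 and N2 share a double bond, and C5 also carries an amino group. Two bonds must form: C5-H6 and N2-H4. Two must break: H6-C6 and H4-O4. C6-O4 rises to a double bond, and C5-N2 drops to a single bond. The reacting atoms form a ring of six atoms at the transition state.

Now the reasoning, step by step. The forecaster pictured both hydrogens moving in one event. It reasoned that H6 would leave C6 as a hydride-like fragment and that H4 would travel to N2 as a proton. The forecaster argued that the oxygen and the nitrogen on C6 would help as lone-pair donors and pull the barrier down. It reasoned that the two nitrogens on C5 would make that carbon accept H6 reluctantly and push the barrier up. The forecaster judged that these two effects would balance at one figure for the barrier. It expected N2 to be a good proton acceptor and expected the proton to run somewhat ahead of H6. The forecaster expected H4-O4 to stay close to its normal length at the transition state. It expected N2-H4 to be still long there. The forecaster concluded that an exothermic step led by the proton should have an early transition state.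

That is the forecast. I take the calculation one question at a time, and energy comes first. For every energy I fix one convention: unless something else is named, an energy here is an electronic energy at ωB97M-V/def2-TZVP on geometries from B3LYP-D3(BJ)/def2-SVP in the gas phase, and a barrier is counted from the separated molecules. I start with the two ends of the step, and the calculation gives a -13.1 kcal/mol reaction energy in electronic energy between the separate, relaxed molecules of the two sides at ωB97M-V/def2-TZVP//B3LYP-D3(BJ)/def2-SVP in the gas phase. Next I look at the path between them. The path has a single stage, with a single imaginary frequency of 833i cm-1. I check the frontier orbitals of the two partners. The gap from the HOMO of partner A to the LUMO of partner B at B3LYP-D3(BJ)/def2-SVP, 7.6 eV, and the gap from the HOMO of partner B to the LUMO of partner A at B3LYP-D3(BJ)/def2-SVP, 7.7 eV, are about the same. Then I split the climb into its parts. The 77.9 kcal/mol of electronic energy to distort partner A, the 11.7 kcal/mol of electronic energy to distort partner B and the electronic interaction energy of -69.1 kcal/mol between them add up to the barrier of 20.5 kcal/mol in electronic energy above the separated molecules at B3LYP-D3(BJ)/def2-SVP in the gas phase. I commit now to the figure I will judge by. The computed climb is a barrier of 32.1 kcal/mol in electronic energy above the separated molecules at ωB97M-V/def2-TZVP//B3LYP-D3(BJ)/def2-SVP in the gas phase. The blind forecast of 27.0 kcal/mol for the barrier in electronic energy above the separated molecules at ωB97M-V/def2-TZVP//B3LYP-D3(BJ)/def2-SVP in the gas phase came out 5.1 kcal/mol too low.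

Geometry is my second question. I start with the hydroxyl hydrogen on its old partner. I read an H4-O4 distance of 0.98 Å at the reactant end of the path, then an H4-O4 distance of 1.47 Å at the transition state. The forecast of 1.12 Å for H4-O4 came out 0.35 Å too short. I move to the receiving nitrogen. I read an N2-H4 distance of 1.02 Å at the product end of the path, then an N2-H4 distance of 1.11 Å at the transition state. The forecast of 1.42 Å for N2-H4 came out 0.31 Å too long. H6 is the remaining hydrogen. On C6 I read an H6-C6 distance of 1.11 Å at the reactant end of the path, then an H6-C6 distance of 1.25 Å at the transition state. On C5 I read a C5-H6 distance of 1.54 Å, then a C5-H6 distance of 1.11 Å at the product end of the path.

My last question is how far each bond has come. By bond order is meant the Wiberg bond order in the IAO basis, by charge the IAO charge, at B3LYP-D3(BJ)/def2-SVP. I take the charge of each partner as a whole. Partner A has taken up 0.10 e of charge at the transition state, and partner B has given up 0.10 e of charge at the transition state. I go through the bonds around H4. H4-O4 has covered 73% of the way to its product bond order at the transition state, and N2-H4 has covered 71% of the way to its product bond order. I do the same around H6. H6-C6 has covered 34% of the way to its product bond order, and C5-H6 has covered 33% of the way to its product bond order. I note the sequence as well. Along the path N2-H4 changes before C5-H6, and along the path H6-C6 lags behind H4-O4. One figure gathers the four bonds. On average the four forming and breaking bonds stand at 53% of their change in bond order at the transition state. The blind forecast that the transition state would be early does not hold: this is a central transition state.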